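In `C[CH2:9][O:2][NH:1][C:6](N)=O` the nitrogen N1 carries one hydrogen and sits between two neighbours: the oxygen O2, which bears the ethyl group through its methylene carbon C9, and the carbonyl carbon C6, which also holds an amino group. In `C[CH2:9][N@@H+:1]([O-:2])[C:6](N)=O` the same methylene carbon stands on N1. The nitrogen is then bonded to four atoms and is drawn with a positive formal charge, while O2 keeps N1 as its only partner and is drawn with a negative one. Read as bonds, C9-O2 breaks and C9-N1 forms, and the link between N1 and O2 stays in place, so the ethyl group passes from one atom to the atom next to it. The carbonyl group and the amino group on C6 are drawn alike on both sides of the arrow.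

The saddle point and the minima on either side of it were optimised at B3LYP-D3(BJ)/def2-SVP in the gas phase, and the other levels considered are single points on those structures. Two questions are open. How high is the barrier of this shift at each level? What does the product cost against the reactant? On convention, energies are given in electronic energy at B3LYP-D3(BJ)/def2-SVP in the gas phase, unless something else is named, and a barrier is counted from the minimum at the reactant end of the path.

For the step at the level of the geometry, the calculation finds a 74.2 kcal/mol barrier in electronic energy above the minimum at the reactant end of the path at B3LYP-D3(BJ)/def2-SVP in the gas phase. The single point with the same basis set yields a 74.8 kcal/mol barrier in electronic energy above the minimum at the reactant end of the path at B3LYP/def2-SVP//B3LYP-D3(BJ)/def2-SVP in the gas phase. Next in the series stands a 76.1 kcal/mol barrier in electronic energy above the minimum at the reactant end of the path at M06-2X/def2-TZVP//B3LYP-D3(BJ)/def2-SVP in the gas phase. The series closes with a 73.1 kcal/mol barrier in electronic energy above the minimum at the reactant end of the path at ωB97M-V/def2-TZVP//B3LYP-D3(BJ)/def2-SVP in the gas phase.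

The reaction energies are taken in the same order. The optimised minima are separated by a 17.6 kcal/mol reaction energy in electronic energy between the minima at the two ends of the path at B3LYP-D3(BJ)/def2-SVP in the gas phase. The first single point has an 18.7 kcal/mol reaction energy in electronic energy between the minima at the two ends of the path at B3LYP/def2-SVP//B3LYP-D3(BJ)/def2-SVP in the gas phase. Then comes a 16.7 kcal/mol reaction energy in electronic energy between the minima at the two ends of the path at M06-2X/def2-TZVP//B3LYP-D3(BJ)/def2-SVP in the gas phase. The remaining level returns a 16.1 kcal/mol reaction energy in electronic energy between the minima at the two ends of the path at ωB97M-V/def2-TZVP//B3LYP-D3(BJ)/def2-SVP in the gas phase.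

There remain the shifts of the barrier. Set against B3LYP-D3(BJ)/def2-SVP, B3LYP/def2-SVP//B3LYP-D3(BJ)/def2-SVP moves the barrier, counted from the minimum at the reactant end of the path, by 0.6 kcal/mol, which counts as about the same, both in electronic energy in the gas phase. Set against B3LYP-D3(BJ)/def2-SVP, M06-2X/def2-TZVP//B3LYP-D3(BJ)/def2-SVP raises the barrier, counted from the minimum at the reactant end of the path, by 1.9 kcal/mol, both in electronic energy in the gas phase. Set against B3LYP-D3(BJ)/def2-SVP, ωB97M-V/def2-TZVP//B3LYP-D3(BJ)/def2-SVP lowers the barrier, counted from the minimum at the reactant end of the path, by 1.1 kcal/mol, both in electronic energy in the gas phase.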